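How high is the barrier for `CCC[C:4](CCC)=[O+:1][O-:8]>>CCC[C:4]1(CCC)[O:1][O:8]1`, and where along the path does its transition state stand?

On seeing these structures the forecaster thought that the terminal oxygen O8 would swing toward C4 while C4-O1 lost its double-bond character.

As drawn, from left to right, this step is a closure of a carbonyl oxide to a dioxirane.

Before we follow that thought, read the drawing with me. C4 carries two propyl groups and a double bond to O1. O1 bears the positive formal charge, and O8, bonded to it, bears the negative one. On the right a three-membered ring has closed, and it carries no formal charges. The one bond drawn as new is C4-O8, and C4-O1 drops to a single bond. The two propyl groups are the same on both sides.

Now back to the forecaster and your first question. The forecaster reasoned that the delocalized system of the reactant would have to reorganize its electrons to reach a ring of single bonds. It expected that reorganization to cost energy. The two propyl groups should stabilize the positive charge at C4 in the reactant. That should make the closure slightly harder. The forecaster judged the height of the barrier from these two thoughts.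

Then comes your second question, the geometry. The forecaster pictured C4-O8 as a partly formed bond at the transition state. It reasoned that significant electronic reorganization would already be under way there, and it concluded that the transition state would be central.

Now let us turn to the calculation, and take the energies first. The level is ωB97M-V/def2-TZVP//B3LYP-D3(BJ)/def2-SVP in the gas phase and the energies are given in electronic energy, unless something else is named; a barrier is counted from the reactant at its lowest located minimum. The path runs in one stage. For this step the calculation gives a barrier of 21.9 kcal/mol in electronic energy above the reactant at its lowest located minimum at ωB97M-V/def2-TZVP//B3LYP-D3(BJ)/def2-SVP in the gas phase. The blind forecast of 20.0 kcal/mol for the barrier in electronic energy above the reactant at its lowest located minimum at ωB97M-V/def2-TZVP//B3LYP-D3(BJ)/def2-SVP in the gas phase lies 1.9 kcal/mol under the calculated value and counts as a hit. For the step from end to end, the computed value is a reaction energy of -22.9 kcal/mol in electronic energy between the separate, relaxed molecules of the two sides at ωB97M-V/def2-TZVP//B3LYP-D3(BJ)/def2-SVP in the gas phase.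

Then look at the new bond, starting from the finished ring, which has C4-O8 measuring 1.40 Å at the product end of the path. Back at the saddle point the optimised structure shows C4-O8 measuring 2.02 Å at the transition state. The forecast of 1.95 Å for C4-O8 is 0.07 Å shorter than the calculated value and counts as a hit.

Next come the electrons. Bond orders are Wiberg bond orders in the IAO basis and charges are IAO charges, at B3LYP-D3(BJ)/def2-SVP. The carbon starts with a charge of 0.30 e on C4 at the reactant end of the path and reaches a charge of 0.43 e on C4 at the transition state. On the terminal oxygen the two values are a charge of -0.47 e on O8 at the reactant end of the path and a charge of -0.44 e on O8 at the transition state. For the bonds themselves, the saddle point has C4-O8 with a bond order of 0.36 and C4-O1 with a bond order of 1.34. C4-O8 has made 10% of its change in bond order. That brings us to the position of the saddle point: the blind forecast that the transition state would be central does not hold: the saddle point is early.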